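Let us read the changing bonds straight off the drawing: `N#Cc1ccc([N:7]=[N+:9]=[N-:3])cc1.C/[CH:2]=[CH:6]/C=O>>C[C@@H:2]1[N:7](c2ccc(C#N)cc2)[N:9]=[N:3][C@H:6]1C=O`. An aryl azide bearing a para cyano group meets an enal whose alkene carries a methyl group at one end and the aldehyde group at the other. Two bonds form, N7-C2 and N3-C6, and a five-membered ring of three nitrogens and two carbons closes. In the calculation, where the path begins, the two partners lie side by side in one complex.

The Wiberg bond orders (IAO basis, at B3LYP-D3(BJ)/def2-SVP) of the bonds that change, each at the reactant end of the path, at the transition state and at the product end: N7-C2 0.00, 0.35, 0.94; N3-C6 0.00, 0.32, 0.98; N7-N9 1.48, 1.38, 1.16; C2-C6 1.82, 1.44, 0.98; N9-N3 2.34, 2.11, 1.79.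

We stay with the bonds that form or break, one from each end of the azide to one carbon of the alkene. A synchronicity of 1 would mean that the bonds that form or break (N7-C2 and N3-C6) have all gone through the same share of their change in bond order at the transition state; it is 0.95, and the bonds that only change their order are not counted in it.

Again reactant end, transition state, product end of the path: the labelled atoms' IAO charges, at B3LYP-D3(BJ)/def2-SVP, in e: N7 -0.24, -0.16, -0.05; N9 0.34, 0.19, -0.02; N3 -0.14, -0.13, -0.19; C2 -0.05, -0.03, -0.03; C6 -0.23, -0.22, -0.09.

N9 is the middle nitrogen of the azide, the one drawn with the formal positive charge, with an azide nitrogen on either side of it. For that atom the computed charges show that on the way to the transition state N9 has become more negative by 0.15 e: the largest such shift among the labelled atoms. In the ring as drawn N9 has no formal charge and keeps its place between the aryl-bearing nitrogen and the nitrogen bonded to the carbon that carries the aldehyde group. Of the whole shift in charge on the labelled atoms the larger part lies after the transition state. Added up over the changing bonds that end at one atom, the Wiberg orders at the reactant end of the path, at the transition state and at the product end come to: N9 (N7-N9 and N9-N3): 3.82, 3.49, 2.95, at the transition state neither lowest nor highest by as much as 0.10.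

For the closing of the ring from the azide and the enal we arrive at an 18.6 kcal/mol barrier in electronic energy above the separated molecules at ωB97M-V/def2-TZVP//B3LYP-D3(BJ)/def2-SVP in the gas phase.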